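The groups on the reacting atoms can be read straight off the drawing of the step: `C/[N+:9]([CH2-:4])=[CH:2]/C#N.CO[C:5](C)=[CH2:3]>>CO[C@:5]1(C)[CH2:4][N:9](C)[C@@H:2](C#N)[CH2:3]1`. The step drawn here, read from left to right, is a 1,3-dipolar cycloaddition of an azomethine ylide to an alkene. The ylide, `[CH2-:4]/[N+:9](C)=[CH:2]\C#N`, reacts through three atoms: C4, N9 and C2. C4 is a methylene end with the formal negative charge. N9 carries the formal positive charge and a methyl group, and is drawn double to C2. C2 carries one hydrogen and the cyano group. The alkene, `[CH2:3]=[C:5](C)OC`, has its double bond between C3 and C5. C3 is a methylene end, and C5 carries a methoxy group and a methyl group. Two bonds form: C2-C3 joins the cyano-bearing carbon of the ylide to the methylene end of the alkene, and C4-C5 joins the methylene end of the ylide to the methoxy-bearing carbon of the alkene. C3-C5 drops to a single bond, and so does C2-N9. The product, `CO[C@@:5]1(C)[CH2:3][C@H:2](C#N)[N:9](C)[CH2:4]1`, has a new five-membered ring of C2, C3, C5, C4 and N9, with no formal charges. C2 now bears a ring carbon, a ring nitrogen, a hydrogen and the cyano group. B3LYP-D3(BJ)/def2-SVP, gas phase, for energies, geometries and harmonic frequencies alike; in this class two molecules meet at the saddle point, and both barriers count from the separated molecules. A barrier with zero-point energy is the electronic barrier plus the change in the energy that vibrations retain at absolute zero. +1.2 kcal/mol: that is the correction of this step, whose barrier is 6.8 kcal/mol in electronic energy and 8.0 kcal/mol with zero-point energy. In the 62 steps counted for this class the median correction is +1.6 kcal/mol, four in five from +1.2 kcal/mol to +1.8 kcal/mol; this step's correction lies at the lower end of that range. The rule to carry over: electronic barrier plus 1.6 kcal/mol gives the barrier with zero-point energy, within 0.4 kcal/mol for at least four in five counted steps. The rule's answer for this step is 8.4 kcal/mol, the calculated barrier 8.0 kcal/mol; they part by 0.4 kcal/mol: inside the margin.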